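`C[C@@H:5]1[CH:1]=[C:6](c2cc(F)cc(F)c2)[CH2:3][C:9]1=[O:4]`

Three groups sit on or next to the atoms that react. C5, bonded to the carbonyl carbon C9, bears a methyl group and one hydrogen. C3, bonded to C9 on the other side, is a methylene carbon with no substituent. C6, next to C3, bears a difluorophenyl group with its two fluorines in the meta positions, and C1, between C5 and C6, bears a hydrogen. The ring of the ketone has five members. The step as drawn is `C[C@@H:5]1[CH:1]=[C:6](c2cc(F)cc(F)c2)[CH2:3][C:9]1=[O:4]>>C/[CH:5]=[CH:1]\[C:6](c1cc(F)cc(F)c1)=[CH2:3].[C-:9]#[O+:4]`. As drawn, from left to right, this step is a cheletropic loss of carbon monoxide from a cyclic ketone to a diene.

Two bonds break, C5-C9 and C3-C9, and no bond forms. C5-C1 and C6-C3 rise to double bonds, and C1-C6 drops to a single bond. The carbon-oxygen bond C9-O4 goes from a double to a triple bond. On the product side C5 keeps its methyl group, C3 stands as a terminal methylene, and the difluorophenyl group sits on C6, an inner carbon of the diene `C=C(/C=C\C)c1cc(F)cc(F)c1`. C9 leaves with O4 as carbon monoxide, `[C-]#[O+]`.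

From these structures one would expect a thermal step through a single transition state, with no intermediate. The forecaster reasoned that the two breaking bonds would be unequal. It expected C5-C9 to be the weaker one, since C5 was a secondary carbon with a methyl group. It thought that C5 would also support the developing allylic character better. The forecaster argued that the aryl group would help the C3 end less, since it would sit at the central position of the emerging allyl fragment. C5-C9 was therefore expected to lengthen first, on a concerted but asynchronous path. The forecaster reasoned that trading a pair of sigma bonds for a pi bond and part of a triple bond would make the step strongly endothermic. It judged that the transition state would lie beyond the midpoint but short of the product, and it concluded that this position was central. The forecaster assumed that the methyl and aryl substituents would bring the barrier somewhat below that of a simple ring of this type.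

The path can now be followed from the reactant end. For all that comes next, barriers are counted from the minimum at the reactant end of the path; unless something else is named they are given in electronic energy, in the gas phase, at B3LYP-D3(BJ)/def2-SVP. For the bonds, the charges are IAO charges and the bond orders are of Wiberg's kind, in the IAO basis. The blind forecast that the path would run in one stage holds: the path has a single stage.

The two ring bonds to C9 are what to watch along the climb, and at 4% of the stretch of the path in which the bonds change the electronic energy at B3LYP-D3(BJ)/def2-SVP in the gas phase is 19.4 kcal/mol above the minimum at the reactant end of the path, with C5-C9 at 1.63 Å (bond order 0.89), C3-C9 at 1.63 Å (0.89). The place to look next is the top of the climb. Where on this stretch does it lie? The transition state comes at 55% of the stretch of the path in which the bonds change. What do the bonds to C9 look like there? At 55% of the stretch of the path in which the bonds change the electronic energy at B3LYP-D3(BJ)/def2-SVP in the gas phase is 57.9 kcal/mol above the minimum at the reactant end of the path, with C5-C9 at 2.14 Å (bond order 0.37), C3-C9 at 2.17 Å (0.38).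

The climb comes out as a 57.9 kcal/mol barrier in electronic energy above the minimum at the reactant end of the path at B3LYP-D3(BJ)/def2-SVP in the gas phase. Beside it stands a 60.3 kcal/mol barrier in electronic energy above the minimum at the reactant end of the path at ωB97M-V/def2-TZVP//B3LYP-D3(BJ)/def2-SVP in the gas phase. For the height of the climb, the blind forecast of 47.0 kcal/mol for the barrier in electronic energy above the minimum at the reactant end of the path at B3LYP-D3(BJ)/def2-SVP in the gas phase came out 10.9 kcal/mol too low. The blind forecast that the transition state would be central does not hold: judged by how far the bond changes have come, the transition state is late.

The drawn structures name both bonds as breaking and leave their sequence open. Do C5-C9 and C3-C9 change one after the other, or do they move as a pair? C5-C9 reaches half of its change at 48% of the stretch of the path in which the bonds change, and C3-C9 reaches half of its change at 47% of that stretch. At the transition state, C5-C9 and C3-C9 are about equally far along. The blind forecast that C5-C9 would change before C3-C9 along the path does not hold: along the path C3-C9 and C5-C9 change together.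

The next thing to look at is what remains of the two ring bonds to C9. Then at 100% of the stretch of the path in which the bonds change the electronic energy at B3LYP-D3(BJ)/def2-SVP in the gas phase is 42.2 kcal/mol above the minimum at the reactant end of the path, with C5-C9 at 2.65 Å (bond order 0.05), C3-C9 at 2.65 Å (0.06). The point at 100% of that stretch is not the path's end: its energy stands 10.7 kcal/mol above the minimum at the product end of the path. The calculation gives a 31.5 kcal/mol reaction energy in electronic energy between the minima at the two ends of the path at B3LYP-D3(BJ)/def2-SVP in the gas phase. With the geometries unchanged, a better level, ωB97M-V/def2-TZVP, gives this step a reaction energy of +26.6 kcal/mol.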